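`[CH:2]#[N+:6][S-:3].C[C:4](C)=[CH:9]CC#N>>C[C:4]1(C)[S:3][N:6]=[CH:2][C@H:9]1CC#N`

`N#CC[C:2]#[N+:6][S-:3].C[C:4](C)=[CH:9]CC#N>>C[C:4]1(C)[S:3][N:6]=[C:2](CC#N)[C@H:9]1CC#N`

Read from left to right, both reactions drawn here are of one class: each is a 1,3-dipolar cycloaddition of a nitrile sulfide to an alkene.

The single change between the two structures is the group on C2 of the nitrile sulfide: a hydrogen atom in the hydrogen member, a cyanomethyl group in the cyanomethyl member. In each nitrile sulfide the chain runs from C2 through N6 to S3, with a triple bond between C2 and N6, a formal positive charge on N6 and a formal negative charge on S3. The alkene is one and the same molecule in both reactions: its double bond joins C4, which bears two methyl groups, to C9, which bears a hydrogen atom and a cyanomethyl group of its own. Two bonds form, C2-C9 and S3-C4, so the varied group sits on an atom that gains a bond. C9-C4 drops to a single bond, and the triple bond C2-N6 of the reactant is drawn as a double bond in the product. Each product is a five-membered ring of three carbon atoms, one nitrogen atom and one sulfur atom. The ring carries the two methyl groups on C4 and the cyanomethyl group on C9; C2 carries a hydrogen atom in the product of the hydrogen member and a second cyanomethyl group in the product of the cyanomethyl member.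

Both levels are asked on one set of geometries, optimised at B3LYP-D3(BJ)/def2-SVP; the zero of both barriers is the separated molecules; all barriers here are electronic energies in the gas phase; gaps of 1.0 kcal/mol or less are left uncalled.

At M06-2X/def2-TZVP, the hydrogen member has a barrier of 10.6 kcal/mol and the cyanomethyl member one of 8.2 kcal/mol: the cyanomethyl member has the lower one, by 2.4 kcal/mol.

The barriers at ωB97M-V/def2-TZVP are 9.8 kcal/mol for the hydrogen member and 6.9 kcal/mol for the cyanomethyl member; the cyanomethyl member's is the lower by 2.9 kcal/mol.

The barriers move by -0.8 kcal/mol for the hydrogen member and by -1.3 kcal/mol for the cyanomethyl member between M06-2X/def2-TZVP and ωB97M-V/def2-TZVP: the gap (the cyanomethyl member's barrier less the hydrogen member's) goes from -2.4 kcal/mol to -2.9 kcal/mol and so moves by 0.5 kcal/mol.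

Over 1,039 counted pairs, made of 586 reactions of this class, barriers move by 1.3 kcal/mol in the median, gaps by 0.3 kcal/mol, each taken without its sign; in eight of ten pairs the gap moves by 0.5 kcal/mol at most; the order that is called at M06-2X/def2-TZVP, in 696 pairs, stands at ωB97M-V/def2-TZVP in 641, is turned round in none and is too close to call in 55; this pair is one of those counted.

If a further pair of this class is in question, the gap at ωB97M-V/def2-TZVP is estimated as the gap at M06-2X/def2-TZVP, plus or minus 0.5 kcal/mol in eight cases of ten; a single barrier is another matter: its median move, 1.3 kcal/mol, is at least twice the gap's, 0.3 kcal/mol; the 0.5 kcal/mol comes from the spread of the gaps' moves and holds nothing of the error of either level.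

For this pair the gap's move is 0.5 kcal/mol: within the 0.5 kcal/mol of eight in ten; and the order stands: the lower barrier is the cyanomethyl member's at M06-2X/def2-TZVP and at ωB97M-V/def2-TZVP.

How often such an estimate holds was counted on some computed cases of the class; for further cases it may hold less often.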